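Two bonds have to be made in `[N-:1]=[N+:3]=[O:9].c1ccc(CC[C:8]#[CH:2])cc1>>c1ccc(CC[c:8]2[n:1][n:3][o:9][cH:2]2)cc1`: O9-C2 and N1-C8, and no link between two atoms is cut outright in the drawing.

The step drawn here, read from left to right, is a 1,3-dipolar cycloaddition of nitrous oxide to an alkyne.

Nitrous oxide, `[N-:1]=[N+:3]=[O:9]`, is an open chain of three atoms with N3 in the centre. As drawn, double bonds join N1 to N3 and N3 to O9; N1 carries the formal negative charge, N3 the formal positive charge, and O9 carries none. The alkyne, `[CH:2]#[C:8]CCc1ccccc1`, has its triple bond C2-C8 at the end of a carbon chain: C2 bears a hydrogen, and C8 bears a two-carbon methylene link that ends in a phenyl ring. The new bond O9-C2 joins the oxygen end of nitrous oxide to the hydrogen-bearing alkyne carbon, and the new bond N1-C8 joins the nitrogen end to the carbon that holds the chain. The product, `c1ccc(CC[c:8]2[cH:2][o:9][n:3][n:1]2)cc1`, is one molecule, built around a five-membered ring of two carbons, two nitrogens and one oxygen, in the sequence C2, O9, N3, N1, C8. On this side the formal charges are gone, C2-C8 is a ring bond in place of a triple bond, and O9-N3 and N3-N1 are ring bonds as well.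

Electronic energies in the gas phase are used throughout; both levels are run on one set of geometries, from B3LYP-D3(BJ)/def2-SVP; each reaction energy is taken between the separate, relaxed molecules of the two sides.

At B3LYP-D3(BJ)/def2-SVP this step's reaction energy is -46.0 kcal/mol; at B3LYP-D3(BJ)/def2-TZVP it is -40.4 kcal/mol; the shift is +5.6 kcal/mol.

In this class, with 119 steps counted, the shift has its median at +5.8 kcal/mol; +5.3 kcal/mol to +6.3 kcal/mol holds eight of ten; this step, one of those counted, lies inside that span.

With a further step of this class in hand, the estimate of the reaction energy at B3LYP-D3(BJ)/def2-TZVP is the value at B3LYP-D3(BJ)/def2-SVP plus 5.8 kcal/mol, allowing 0.5 kcal/mol, that span's farthest reach from its median; that margin is on the change of level alone.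

On this step: -46.0 kcal/mol plus 5.8 kcal/mol gives -40.2 kcal/mol; at B3LYP-D3(BJ)/def2-TZVP the calculation gives -40.4 kcal/mol; the difference, 0.2 kcal/mol, is inside the margin; the rule aside, 5.6 kcal/mol separates the value at B3LYP-D3(BJ)/def2-SVP from the value at B3LYP-D3(BJ)/def2-TZVP.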